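`Clc1cccc([C:4](=[O:5])[CH2:8][SiH3:9])c1`

A: Two bonds have to change at silicon: Si9-O5 forms and Si9-C8 breaks. The reaction as drawn is `Clc1cccc([C:4](=[O:5])[CH2:8][SiH3:9])c1>>Clc1cccc([C:4]([O:5][SiH3:9])=[CH2:8])c1`.
B: Take the left side atom by atom.
A: Si9 carries three hydrogens and stands on C8, a methylene carbon. C8 is joined to the carbonyl carbon C4, and O5 is double bonded to C4. C4 also bears the benzene ring, and the chlorine stands meta to that point of attachment.
B: Now the right side.
A: Si9 stands on O5 with its three hydrogens still in place. C8 keeps its two hydrogens and is now a methylene end on C4. The ring and its chlorine are drawn alike on both sides.
B: In the drawing, C8-C4 rises to a double bond and C4-O5 drops to a single bond. Si9 has no bond to C4 on either side.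
A: As drawn, from left to right, this step is a 1,3-shift of a silyl group from carbon to oxygen.
B: Then let us fix our terms for the path.
A: Here the level is B3LYP-D3(BJ)/def2-SVP in the gas phase, energies are told in electronic energy and a barrier is measured from the minimum at the reactant end of the path, save where something else is named. The bond orders are of Wiberg's kind, in the IAO basis and the charges are IAO charges.
B: Si9 is the atom to watch, with O5 on one hand and C8 on the other. Where do Si9-O5 and Si9-C8 stand at a point on the climb?
A: The point at 51% of the stretch of the path in which the bonds change has an electronic energy at B3LYP-D3(BJ)/def2-SVP in the gas phase of 27.6 kcal/mol above the minimum at the reactant end of the path, with 2.01 Å for Si9-O5 (bond order 0.32), 2.14 Å for Si9-C8 (0.62).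
B: Where does the transition state lie?
A: Early or late is judged here by the bond orders: on average the two forming and breaking bonds have come 55% of their way at the transition state (early under 40%, late over 60%), which makes it central; the place on the way, in per cent of the stretch, is a second measure.
B: And on the stretch itself, where does it stand?
A: 62% of the stretch of the path in which the bonds change lies before the transition state.
B: How high is it?
A: The climb comes out as a barrier of 30.6 kcal/mol at B3LYP-D3(BJ)/def2-SVP in the gas phase, in electronic energy, above the minimum at the reactant end of the path. Beside it the calculation places a barrier of 26.7 kcal/mol at ωB97M-V/def2-TZVP//B3LYP-D3(BJ)/def2-SVP in the gas phase, in electronic energy, above the minimum at the reactant end of the path. Along the path the bonds change in one stage.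
B: What do Si9-O5 and Si9-C8 look like on the far side of the crest?
A: The point at 76% of the stretch of the path in which the bonds change has an electronic energy at B3LYP-D3(BJ)/def2-SVP in the gas phase of 25.8 kcal/mol above the minimum at the reactant end of the path, with 1.83 Å for Si9-O5 (bond order 0.61), 2.40 Å for Si9-C8 (0.19).
B: The path goes on beyond the point at 76% of that stretch: the energy there is still 30.7 kcal/mol above the minimum at the product end of the path.
A: The step as drawn carries a -4.9 kcal/mol reaction energy at B3LYP-D3(BJ)/def2-SVP in the gas phase, in electronic energy, between the minima at the two ends of the path.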